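`CCC[C:8]#[N+:7][S-:1].CNC(=O)[CH:5]=[CH2:4]>>CCC[C:8]1=[N:7][S:1][C@@H:5](C(=O)NC)[CH2:4]1`

`CCC[C:8]#[N+:7][S-:1].CS[CH:5]=[CH2:4]>>CCC[C:8]1=[N:7][S:1][C@H:5](SC)[CH2:4]1`

One class holds both reactions shown: taken from left to right as drawn, either one is a 1,3-dipolar cycloaddition of a nitrile sulfide to an alkene.

The methylcarbamoyl member and the methylthio member hold one nitrile sulfide on the left-hand side: a propyl group stands on C8, C8 is triply bonded to N7, and N7 is bonded to S1, with a formal positive charge on N7 and a formal negative charge on S1. The second molecule on each left-hand side is an alkene, with a methylene end at C4 and a substituent on C5. Each right-hand side is a single molecule with a five-membered ring of S1, N7, C8, C4 and C5. That ring holds two bonds absent on the left, C8-C4 and S1-C5. No connection between atoms is gone. C8-N7, triple on the left, is drawn double on the right; C4-C5 drops to a single bond; the formal charges on N7 and S1 are gone. The one group that is changed stands on C5: the methylcarbamoyl member carries a methylcarbamoyl group there, bonded through its carbonyl carbon, and the methylthio member a methylthio group, bonded through its sulfur. On the left-hand side this group sits on an alkene carbon, on the right-hand side on the ring carbon bonded to S1 and C4: on either side directly on an atom whose bonds change.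

Right-hand side less left-hand side, taken between the separate, relaxed molecules of the two sides: that is either member's reaction energy; neither the kind of energy nor the level changes: each number is an electronic reaction energy at B3LYP-D3(BJ)/def2-SVP; lower means more negative or less positive, and a lower member is named only where the two differ by more than 1.0 kcal/mol; the same structures, those optimised in the gas phase, are used in both media. In the gas phase the methylcarbamoyl member shows a reaction energy of -46.8 kcal/mol, the methylthio member one of -45.5 kcal/mol; the two differ by 1.3 kcal/mol, with the methylcarbamoyl member the lower. The methylcarbamoyl member has a reaction energy of -44.1 kcal/mol in a conductor-like polarizable continuum model of toluene, the methylthio member one of -43.9 kcal/mol: a difference of 0.2 kcal/mol, too close to call. The difference, the methylthio member's reaction energy less the methylcarbamoyl member's, is itself a reaction energy: that of a formal exchange, the methylthio member's reaction run forwards and the methylcarbamoyl member's run backwards. From the gas phase to the conductor-like model of toluene, +2.7 kcal/mol is the shift of the methylcarbamoyl member's reaction energy and +1.6 kcal/mol that of the methylthio member's; with its sign, the difference is +1.3 kcal/mol before and +0.2 kcal/mol after the change, 1.1 kcal/mol apart. Within the class (1,131 counted pairs from 621 reactions), signs aside, the median is 1.4 kcal/mol for a reaction energy's shift and 0.4 kcal/mol for a difference's change, and 0.8 kcal/mol bounds the change in eight pairs out of ten; for the 879 pairs that can be ranked in the gas phase, the ranking in the conductor-like model of toluene is the same in 854, reversed in 1 and too close to call in 24; this pair is part of that count. If a further pair from the class is to be judged, take the difference in the conductor-like model of toluene to be its value in the gas phase: within 0.8 kcal/mol of that value eight times out of ten; in 854 of the 879 ranked pairs the lower member stays the same; one reaction energy alone shifts by 1.4 kcal/mol in the median, at least double the 0.4 kcal/mol of a difference; what is measured is the change of medium, not the error of the continuum model. Carried over unchanged, this pair's difference would be off by 1.1 kcal/mol, outside the 0.8 kcal/mol allowed; the ranking that can be given in the gas phase, with the methylcarbamoyl member lower, is too close to call in the conductor-like model of toluene.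

How often such an estimate holds was counted on some computed cases of the class; for further cases it may hold less often.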